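Bonds to make in `O=[C:3]=[C:6](Cl)Cl.CC(C)(C1CC1)[C:7]#[CH:1]>>CC(C)(C1CC1)[C:7]1=[CH:1][C:6](Cl)(Cl)[C:3]1=O`: C6-C1 and C3-C7. Nothing is drawn as broken outright, yet C6-C3 drops to a single bond, and the triple bond C7-C1 ends up drawn as a double bond. Note for later: C6 carries both chlorines and C3 carries the oxygen. C1 is the alkyne end with the hydrogen, and C7 carries the quaternary carbon with its two methyl groups and its cyclopropyl ring.

The step drawn here, read from left to right, is a [2+2] cycloaddition of a ketene with an alkyne to a cyclobutenone.

How high is the saddle point between these two ends? And which number do I mean by that: which kind of energy, counted from what?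

Here the level is ωB97M-V/def2-TZVP//B3LYP-D3(BJ)/def2-SVP in the gas phase, energies are told in electronic energy and a barrier is measured from the separated molecules, save where something else is named. Start with the bare count: the calculation finds a barrier of 18.3 kcal/mol at ωB97M-V/def2-TZVP//B3LYP-D3(BJ)/def2-SVP in the gas phase, in electronic energy, above the separated molecules. The zero-point term comes next, with a barrier of 18.7 kcal/mol at ωB97M-V/def2-TZVP//B3LYP-D3(BJ)/def2-SVP in the gas phase, in electronic energy with zero-point energy, above the separated molecules. The enthalpy of activation is the enthalpy of the transition state minus the enthalpy of the starting molecules at the given temperature. For this step I note a barrier of 18.3 kcal/mol at ωB97M-V/def2-TZVP//B3LYP-D3(BJ)/def2-SVP in the gas phase, in enthalpy, above the separated molecules. The harmonic free energy comes to a barrier of 31.8 kcal/mol at ωB97M-V/def2-TZVP//B3LYP-D3(BJ)/def2-SVP in the gas phase, in free energy (harmonic, 1 atm), above the separated molecules. Treating the low modes after Grimme gives a barrier of 32.6 kcal/mol at ωB97M-V/def2-TZVP//B3LYP-D3(BJ)/def2-SVP in the gas phase, in free energy (low modes after Grimme, 1 atm), above the separated molecules. Switching the standard state, the harmonic treatment has a barrier of 29.9 kcal/mol at ωB97M-V/def2-TZVP//B3LYP-D3(BJ)/def2-SVP in the gas phase, in free energy (harmonic, 1 M), above the separated molecules. The Grimme treatment, on that same standard state, has a barrier of 30.7 kcal/mol at ωB97M-V/def2-TZVP//B3LYP-D3(BJ)/def2-SVP in the gas phase, in free energy (low modes after Grimme, 1 M), above the separated molecules.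

Every count up to here began at the separated molecules. Where else can it begin? The two partners also form a complex at the reactant end of the path. Counted from that complex, the computed value is a barrier of 21.1 kcal/mol at ωB97M-V/def2-TZVP//B3LYP-D3(BJ)/def2-SVP in the gas phase, in electronic energy, above the complex of the two partners. The Grimme free energy from the same zero stands at a barrier of 22.2 kcal/mol at ωB97M-V/def2-TZVP//B3LYP-D3(BJ)/def2-SVP in the gas phase, in free energy (low modes after Grimme, 1 M), above the complex of the two partners.

Now a separate question: how far apart do the two zeros lie at the geometry level? Counted from the complex of the two partners the barrier in electronic energy at B3LYP-D3(BJ)/def2-SVP in the gas phase is 5.6 kcal/mol higher than counted from the separated molecules. One caution: in a basis of this size each partner borrows the other's basis functions once the two are close, which lowers the complex and the transition state by a few kcal/mol against the separated molecules (basis-set superposition).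

Last, where the step leads. The path ends with a reaction energy of -52.7 kcal/mol at ωB97M-V/def2-TZVP//B3LYP-D3(BJ)/def2-SVP in the gas phase, in electronic energy, between the minima at the two ends of the path. The geometry level has a reaction energy of -52.2 kcal/mol at B3LYP-D3(BJ)/def2-SVP in the gas phase, in electronic energy, between the minima at the two ends of the path.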